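What is the barrier of the step `C[C:7](C)=[S+:3][O-:4].CS[C:5]#[C:9]C>>CS[C:5]1=[C:9](C)[O:4][S:3][C:7]1(C)C`, and how far does that number differ from level to level?

C7 carries two methyl groups and a double bond to S3. S3 bears a formal positive charge and is joined to O4, the atom with the formal negative charge. In the alkyne, a triple bond joins C5 and C9; C5 carries a methylthio group and C9 a methyl group. Two bonds form: C7-C5 and O4-C9. The product is drawn with a five-membered ring of C5, C9, O4, S3 and C7. C5-C9 is drawn there as a double bond, and C7-S3 drops to a single bond.

As drawn, from left to right, this step is a 1,3-dipolar cycloaddition of a sulfine (a thiocarbonyl oxide) to an alkyne.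

The saddle point and the minima on both sides were optimised at B3LYP-D3(BJ)/def2-SVP, and each further level is a single point on those geometries. At the saddle point the reacting atoms form a ring of five atoms. What does a change of level do to the barrier of this one saddle point? And what height does each level give it?

Unless something else is named, barriers are counted from the separated molecules and given in electronic energy, in the gas phase, at B3LYP-D3(BJ)/def2-SVP.

Of the two single points, one keeps the basis set of the optimisation. There, in electronic energy in the gas phase, the change from B3LYP-D3(BJ)/def2-SVP to PBE0-D3(BJ)/def2-SVP//B3LYP-D3(BJ)/def2-SVP moves the barrier, counted from the separated molecules, by 0.2 kcal/mol: the two values count as about the same. The other single point has a different functional and a different basis set, and here in electronic energy in the gas phase, the change from B3LYP-D3(BJ)/def2-SVP to M06-2X/def2-TZVP//B3LYP-D3(BJ)/def2-SVP raises the barrier, counted from the separated molecules, by 10.9 kcal/mol.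

Now the heights themselves, beginning at the level of the optimisation. The calculation assigns the step a barrier of 11.5 kcal/mol in electronic energy above the separated molecules at B3LYP-D3(BJ)/def2-SVP in the gas phase. For the single point that keeps the basis set, the saddle point stands at a barrier of 11.3 kcal/mol in electronic energy above the separated molecules at PBE0-D3(BJ)/def2-SVP//B3LYP-D3(BJ)/def2-SVP in the gas phase. The remaining single point comes out with a barrier of 22.4 kcal/mol in electronic energy above the separated molecules at M06-2X/def2-TZVP//B3LYP-D3(BJ)/def2-SVP in the gas phase.

What remains is the energy of the whole step, from the two reactants to the ring of the product. In the same order of levels, the computed step has a reaction energy of -61.2 kcal/mol in electronic energy between the separate, relaxed molecules of the two sides at B3LYP-D3(BJ)/def2-SVP in the gas phase. The next single point brings a reaction energy of -67.8 kcal/mol in electronic energy between the separate, relaxed molecules of the two sides at PBE0-D3(BJ)/def2-SVP//B3LYP-D3(BJ)/def2-SVP in the gas phase. The last one comes to a reaction energy of -48.4 kcal/mol in electronic energy between the separate, relaxed molecules of the two sides at M06-2X/def2-TZVP//B3LYP-D3(BJ)/def2-SVP in the gas phase.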